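In `C[C:5]([CH3:2])=[CH:6]/[C:3](C)=[N:4]/c1cccnc1>>C[C:5](=[CH2:2])/[CH:6]=[C:3](/C)[NH:4]c1cccnc1`, the H2-N4 bond has to form and the H2-C2 bond has to break. H2 starts on C2, a methyl carbon attached to C5, and ends on N4, the nitrogen that carries the six-membered ring. C5 keeps a second methyl group, C3 carries a methyl group of its own, and the nitrogen inside the ring takes no part in the drawn change. The chain between the two ends of the transfer runs through C2, C5, C6, C3 and N4, which places three atoms between the carbon that gives up H2 and the nitrogen that receives it. Along this chain, C2-C5 rises to a double bond, C5-C6 drops to a single bond, C6-C3 rises to a double bond and C3-N4 drops to a single bond. The step drawn here, read from left to right, is a [1,5] sigmatropic shift of hydrogen from a methyl group, cis to the imine carbon and facing the lone pair of nitrogen, to the nitrogen of a 1-azadiene, giving a dienamine.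

The saddle point and the minima on both sides were optimised at B3LYP-D3(BJ)/def2-SVP in the gas phase, and every other level here is a single point on those structures. How high is the barrier to moving H2 across this chain, and how far does its number differ from level to level? What separates the two minima at each level? The setting, unless another is named: electronic energy, B3LYP-D3(BJ)/def2-SVP, the gas phase, with a barrier measured from the reactant at its lowest located minimum.

For the transfer of H2 from C2 to N4, the calculation gives a 25.1 kcal/mol barrier at B3LYP-D3(BJ)/def2-SVP in the gas phase, in electronic energy, above the reactant at its lowest located minimum. A single point on these structures yields a 25.6 kcal/mol barrier at B3LYP/def2-SVP//B3LYP-D3(BJ)/def2-SVP in the gas phase, in electronic energy, above the reactant at its lowest located minimum. The next single point comes to a 24.5 kcal/mol barrier at PBE0-D3(BJ)/def2-TZVP//B3LYP-D3(BJ)/def2-SVP in the gas phase, in electronic energy, above the reactant at its lowest located minimum. Another brings a 28.4 kcal/mol barrier at M06-2X/6-311+G(d,p)//B3LYP-D3(BJ)/def2-SVP in the gas phase, in electronic energy, above the reactant at its lowest located minimum. The set closes with a 28.3 kcal/mol barrier at ωB97X-D/6-311+G(d,p)//B3LYP-D3(BJ)/def2-SVP in the gas phase, in electronic energy, above the reactant at its lowest located minimum.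

Now the two minima, with H2 on C2 in one and on N4 in the other. The optimised structures have a reaction energy of 4.2 kcal/mol at B3LYP-D3(BJ)/def2-SVP in the gas phase, in electronic energy, between the reactant and the product, each at its lowest located minimum. The single points continue with a reaction energy of 4.6 kcal/mol at B3LYP/def2-SVP//B3LYP-D3(BJ)/def2-SVP in the gas phase, in electronic energy, between the reactant and the product, each at its lowest located minimum. Next stands a reaction energy of 4.2 kcal/mol at PBE0-D3(BJ)/def2-TZVP//B3LYP-D3(BJ)/def2-SVP in the gas phase, in electronic energy, between the reactant and the product, each at its lowest located minimum. Then comes a reaction energy of 4.8 kcal/mol at M06-2X/6-311+G(d,p)//B3LYP-D3(BJ)/def2-SVP in the gas phase, in electronic energy, between the reactant and the product, each at its lowest located minimum. The remaining entry is a reaction energy of 5.5 kcal/mol at ωB97X-D/6-311+G(d,p)//B3LYP-D3(BJ)/def2-SVP in the gas phase, in electronic energy, between the reactant and the product, each at its lowest located minimum.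

What separates each barrier from the one at the level of the geometry? Beginning with the dispersion term, at B3LYP-D3(BJ)/def2-SVP, in electronic energy, the D3(BJ) dispersion term moves the barrier, counted from the reactant at its lowest located minimum, by 0.5 kcal/mol: the two values count as about the same. For the next level, set against B3LYP-D3(BJ)/def2-SVP, PBE0-D3(BJ)/def2-TZVP//B3LYP-D3(BJ)/def2-SVP moves the barrier, counted from the reactant at its lowest located minimum, by 0.6 kcal/mol: the two values count as about the same; both barriers are in electronic energy in the gas phase. Then, set against B3LYP-D3(BJ)/def2-SVP, M06-2X/6-311+G(d,p)//B3LYP-D3(BJ)/def2-SVP raises the barrier, counted from the reactant at its lowest located minimum, by 3.3 kcal/mol; both barriers are in electronic energy in the gas phase. Finally, set against B3LYP-D3(BJ)/def2-SVP, ωB97X-D/6-311+G(d,p)//B3LYP-D3(BJ)/def2-SVP raises the barrier, counted from the reactant at its lowest located minimum, by 3.2 kcal/mol; both barriers are in electronic energy in the gas phase.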